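On seeing `O=[C:8]=[N:9]C[C:6](=O)[CH:4]=O>>O=[C:8]1[N:9]([CH:4]=O)C[C:6]1=O`, the forecaster pictured the formyl group moving from C6 to N9 and the ketone carbon C6 pairing up with the isocyanate carbon C8. As drawn, C6-C4 breaks, while C4-N9 and C6-C8 form. The product carries a four-membered ring made of N9, C8, C6 and the methylene carbon.

The forecaster reasoned that cutting a carbon-carbon single bond between two carbonyl carbons would need a large energetic push. The forecaster judged that the only compensation in the same step would be a new amide bond and a four-membered ring with two adjacent carbonyls. The isocyanate carbon was thought to be electrophilic, so C6 would have to act as a nucleophile toward it. To the forecaster this role looked unnatural for a carbonyl carbon. The forecaster inferred that C6 would gain the character of an acyl anion only once the breaking of C6-C4 had gone a good way. The isocyanate nitrogen should be only a weak nucleophile toward C4, and that bond should also form late. The forecaster weighed these costs and put a figure on the barrier.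

For the geometry, the forecaster pictured C4 bridged between C6 and N9. C6-C4 should then be stretched but still unsevered. C6-C8 should be somewhat the longer of the two, since it would need the nucleophilic character of C6 to have developed. The forecaster judged bond making and bond breaking to be advanced to about the same degree, and it concluded that the transition state would be central.

The height of the climb comes first. Barriers are counted from the minimum at the reactant end of the path; unless something else is named they are given in electronic energy, in the gas phase, at ωB97M-V/def2-TZVP//B3LYP-D3(BJ)/def2-SVP. The calculation gives a barrier in electronic energy above the minimum at the reactant end of the path at ωB97M-V/def2-TZVP//B3LYP-D3(BJ)/def2-SVP in the gas phase that comes to 84.7 kcal/mol. The blind forecast of 46.0 kcal/mol for the barrier in electronic energy above the minimum at the reactant end of the path at ωB97M-V/def2-TZVP//B3LYP-D3(BJ)/def2-SVP in the gas phase was 38.7 kcal/mol too low. Next comes a -3.0 kcal/mol reaction energy in electronic energy between the minima at the two ends of the path at ωB97M-V/def2-TZVP//B3LYP-D3(BJ)/def2-SVP in the gas phase.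

The geometry of the saddle point is the next question, beginning with the bond that closes the ring at C6. The optimised structure has a C6-C8 distance of 2.03 Å at the transition state. The forecast of 2.05 Å for C6-C8 was 0.02 Å too long, which counts as a hit. For the bond between the ketone carbon and the aldehyde carbon, the path runs from a C6-C4 distance of 1.54 Å at the reactant end of the path to a C6-C4 distance of 2.44 Å at the transition state. The forecast of 1.95 Å for C6-C4 was 0.49 Å too short. The guess that C6-C8 would be the longer of the two did not hold. The bond to nitrogen appears with a C4-N9 distance of 2.20 Å. The two new bonds reach a C6-C8 distance of 1.57 Å at the product end of the path and a C4-N9 distance of 1.38 Å.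

How far has each bond come at the saddle point? The charges are IAO charges and the bond orders are of Wiberg's kind, in the IAO basis, at B3LYP-D3(BJ)/def2-SVP. The isocyanate carbon goes from 0.51 e on C8 at the reactant end of the path to 0.35 e on C8 at the transition state. The ketone carbon goes from 0.33 e on C6 at the reactant end of the path to 0.28 e on C6 at the transition state. The bond orders of the three reacting bonds are C6-C8 with a bond order of 0.34, C4-N9 with a bond order of 0.24 and C6-C4 with a bond order of 0.12. The isocyanate unit shows N9-C8 with a bond order of 1.26. C6-C4 has made 89% of its change in bond order, while C6-C8 has made 39% of its change in bond order. In the same structure, C4-N9 has made 22% of its change in bond order. Bond breaking is thus ahead of bond making, whereas the forecaster had expected them to be about equally advanced. The three forming and breaking bonds have made 50% of their change in bond order on average, with a synchronicity of 0.61 at the transition state. As for the place of the saddle point along the path, the blind forecast that the transition state would be central holds: the saddle point is central.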